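Look with me at the reaction as drawn, `C[C:7]1(C)[CH:8]=[CH:4][CH:5]=[C:2](c2cccc(C#N)c2)[S:9]1>>C[C:7](C)=[CH:8]/[CH:4]=[CH:5]\[C:2](c1cccc(C#N)c1)=[S:9]`, and start with the groups on and next to its reacting atoms. C7 carries two methyl groups and has no hydrogen; its neighbour C8 carries one hydrogen. C2 carries a phenyl ring with a cyano group meta to the point of attachment. S9 bears no substituent, and its two bonds run to C7 and C2. The step drawn here, read from left to right, is a six-electron ring opening of a 2H-thiopyran, in which the bond from sulfur to the saturated ring carbon breaks, to an open-chain thiocarbonyl compound with a cis middle double bond.

What is the molecule on the left? It is a neutral six-membered ring of five carbons and one sulfur, with two carbon-carbon double bonds in it and the cyano-bearing phenyl ring hanging from it as a second ring. And the molecule on the right? It is an isomer of the first, also neutral, and its backbone is an open chain. You can walk along that chain atom by atom: C7, C8, C4, C5, C2, S9. The two methyl groups stand on C7 at one end, and the sulfur stands at the other end as the thiocarbonyl group on C2, the carbon that bears the phenyl ring.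

What is gone on the product side? S9-C7 breaks. What is new? No bond forms between atoms that were apart in the reactant, and the new features are double bonds. S9-C2 rises to a double bond. C7-C8 rises to a double bond, and C4-C5 rises to a double bond. Meanwhile C8-C4 drops to a single bond, and C5-C2 drops to a single bond.

Electronic energies in the gas phase are used throughout; reaction energies are differences between the reactant and the product, each at its lowest located minimum; the two levels differ in how the energy is computed, not in the structures: the geometries are those of B3LYP-D3(BJ)/def2-SVP. This step's reaction energy reads 9.5 kcal/mol at B3LYP/def2-SVP and 13.5 kcal/mol at B3LYP-D3(BJ)/def2-SVP, a shift of +4.0 kcal/mol. For this class (290 counted steps), the median shift is +2.7 kcal/mol and eight of ten fall between +1.4 kcal/mol and +4.0 kcal/mol; among those counted, this step lies at the upper end of that span. Given a further step of the class, the reaction energy at B3LYP-D3(BJ)/def2-SVP is estimated as the one at B3LYP/def2-SVP plus 2.7 kcal/mol; 1.3 kcal/mol is the margin (how far that span reaches from its median); that margin is on the change of level alone. Worked on this step, 9.5 kcal/mol plus 2.7 kcal/mol makes 12.2 kcal/mol; at B3LYP-D3(BJ)/def2-SVP the calculation gives 13.5 kcal/mol; the two values lie 1.3 kcal/mol apart, inside the margin.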